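`C=[C:3](C)[CH2:2][CH2:4][N:6](C)N`

Four atoms make up the ring in which the bonds change at the saddle point: C2, C3, N6 and C4. The reaction as drawn is `C=[C:3](C)[CH2:2][CH2:4][N:6](C)N>>[CH2:2]=[CH2:4].C=[C:3](C)[N:6](C)N`. In the reactant, C3 carries a methylene end and a methyl group, and the two-carbon link of C2 and C4 joins it to N6, which carries a methyl group and an amino group. N6-C3 is the new bond. C2-C3 breaks, and C4-N6 breaks. C4-C2 rises to a double bond. The link leaves as `C=C`, and `C=[C:3](C)[N:6](C)N` remains, with N6 now attached directly to C3.

The saddle point and the minima on both sides were optimised at B3LYP-D3(BJ)/def2-SVP in gas phase. Every other level here is a single point on those geometries. When I quote a barrier to a colleague, I need to name its level, so I have two plain questions. How high is this saddle point at each level? And how far apart do the levels put the two ends of the path?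

What follows is electronic energy at B3LYP-D3(BJ)/def2-SVP in the gas phase wherever nothing else is named, with each barrier counted from the minimum at the reactant end of the path. The geometry's own level gives a barrier in electronic energy above the minimum at the reactant end of the path at B3LYP-D3(BJ)/def2-SVP in the gas phase that comes to 82.8 kcal/mol. The first single point keeps the basis set of the optimisation and reports a barrier in electronic energy above the minimum at the reactant end of the path at B3LYP/def2-SVP//B3LYP-D3(BJ)/def2-SVP in the gas phase that comes to 85.2 kcal/mol. The second uses a different functional and a different basis set, and it reports a barrier in electronic energy above the minimum at the reactant end of the path at M06-2X/def2-TZVP//B3LYP-D3(BJ)/def2-SVP in the gas phase that comes to 81.6 kcal/mol. The third keeps that second basis set with another functional again, and it reports a barrier in electronic energy above the minimum at the reactant end of the path at ωB97M-V/def2-TZVP//B3LYP-D3(BJ)/def2-SVP in the gas phase that comes to 82.4 kcal/mol.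

Now for the other end of the path, where the two products stand. The geometry's own level has a reaction energy of 19.0 kcal/mol in electronic energy between the minima at the two ends of the path at B3LYP-D3(BJ)/def2-SVP in the gas phase. The first single point has a reaction energy of 16.9 kcal/mol in electronic energy between the minima at the two ends of the path at B3LYP/def2-SVP//B3LYP-D3(BJ)/def2-SVP in the gas phase. The second has a reaction energy of 19.8 kcal/mol in electronic energy between the minima at the two ends of the path at M06-2X/def2-TZVP//B3LYP-D3(BJ)/def2-SVP in the gas phase. The third has a reaction energy of 19.4 kcal/mol in electronic energy between the minima at the two ends of the path at ωB97M-V/def2-TZVP//B3LYP-D3(BJ)/def2-SVP in the gas phase.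

Back at the saddle point, I take each single point in the same order and set its barrier beside the one from the geometry's own level. For the first, set against B3LYP-D3(BJ)/def2-SVP, B3LYP/def2-SVP//B3LYP-D3(BJ)/def2-SVP raises the barrier, counted from the minimum at the reactant end of the path, by 2.4 kcal/mol, both in electronic energy in the gas phase. For the second, set against B3LYP-D3(BJ)/def2-SVP, M06-2X/def2-TZVP//B3LYP-D3(BJ)/def2-SVP lowers the barrier, counted from the minimum at the reactant end of the path, by 1.2 kcal/mol, both in electronic energy in the gas phase. For the third, set against B3LYP-D3(BJ)/def2-SVP, ωB97M-V/def2-TZVP//B3LYP-D3(BJ)/def2-SVP moves the barrier, counted from the minimum at the reactant end of the path, by 0.4 kcal/mol, which counts as about the same, both in electronic energy in the gas phase.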